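Look at what hangs on the reacting atoms in this drawing: `COC(=O)[N:4]=[N+:9]=[N-:5].COC(=O)OC[C:6]#[CH:3]>>COC(=O)OC[c:6]1[n:5][n:9][n:4](C(=O)OC)[cH:3]1`. As drawn, from left to right, this step is a 1,3-dipolar cycloaddition of an azide to an alkyne.

On the azide, N4 carries a methoxycarbonyl group, with the carbonyl carbon bonded straight to that nitrogen. N9 is the middle nitrogen of the chain and bears the formal plus charge. N5 is the bare end nitrogen, with the formal minus charge and no substituent. The alkyne is terminal: C3 is its end carbon and bears one hydrogen. C6 is the inner alkyne carbon, and it bears a methylene group, which carries the methyl carbonate group through one of its oxygens.

Two bonds form. N4-C3 joins the substituted nitrogen to the hydrogen-bearing end of the alkyne, and N5-C6 joins the bare end nitrogen to the inner alkyne carbon. The three nitrogens and the two alkyne carbons close a five-membered ring, in the order C6, N5, N9, N4, C3. C3-C6, a triple bond in the alkyne, is a ring bond in the product, and N9-N5, a double bond in the azide, is a ring bond too. The product is drawn with no formal charges. In its ring, C3 lies between N4 and C6, the two atoms that carry the substituents.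

The zero of every barrier is the separated molecules; barriers are told in electronic energy, at B3LYP-D3(BJ)/def2-SVP; no structure was relaxed in a solvent model: each such model acts on the gas-phase geometries as they are. In the gas phase this step's barrier is 12.4 kcal/mol; in a conductor-like polarizable continuum model of acetonitrile it is 14.7 kcal/mol; the shift with the change of medium is +2.3 kcal/mol. With 486 steps of this class counted, the shifts centre on a median of +2.0 kcal/mol, with eight of ten inside +1.0 kcal/mol to +3.1 kcal/mol; this step is one of the counted; it lies within that span. Should a further step of the class come up, add 2.0 kcal/mol to its barrier in the gas phase to estimate the one in the conductor-like model of acetonitrile; the margin on that is 1.1 kcal/mol (so far does the span reach from its median); the margin tells how well the one medium's barrier can stand in for the other's, nothing on the continuum model's accuracy; the margin of this class is larger than half of its median shift (1.1 kcal/mol against 2.0 kcal/mol): in eight of ten counted steps the barrier shifts the same way, by +1.0 kcal/mol at one end and +3.1 kcal/mol at the other. For the step at hand, 12.4 kcal/mol plus 2.0 kcal/mol gives 14.4 kcal/mol; the calculation in the conductor-like model of acetonitrile gives 14.7 kcal/mol, so that 0.3 kcal/mol lies between the two, inside the margin; with nothing added the gap would be 2.3 kcal/mol.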